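`c1ccc(O[C:7]([CH:4]=[C:10]=[O:9])=[O:2])cc1.C[CH:5]=[O:8]`

What does exchanging the phenoxy group on C7 for an isobutyl group do to the barrier of this ring closure, and what differs at the transition state?

In `c1ccc(O[C:7]([CH:4]=[C:10]=[O:9])=[O:2])cc1` the phenoxy group sits on C7 through its oxygen, and in `CC(C)C[C:7](=[O:2])[CH:4]=[C:10]=[O:9]` an isobutyl group sits on C7 through a methylene end. Both members take up the aldehyde `C[CH:5]=[O:8]`, which brings C5 and O8, with a methyl group on C5. C7 also carries O2 and C4, and C4 leads on to C10. Two bonds form, O2-C5 and C10-O8. C7-C4 rises to a double bond, while O2-C7, C4-C10 and C5-O8 each drop to a single bond. The varied group thus stands on an atom that forms neither new bond, directly next to O2 and C4.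

From the structures alone, the forecaster reasoned that O2 would have to act as a nucleophile and C10 as an electrophile. The forecaster expected the oxygen of the isobutyl ketone to be reasonably electron rich. It reasoned that the phenoxy oxygen would feed electrons into C7 and settle the reactant, and that this would have to be paid back on closing. The forecaster thought that C10 would be a weaker electrophile in the phenoxy member. It concluded that the isobutyl member should have the lower barrier, and it guessed a size for the gap as well.

Energies are given in electronic energy at ωB97M-V/def2-TZVP//B3LYP-D3(BJ)/def2-SVP in the gas phase, unless something else is named, and a barrier is counted from the separated molecules. On the ranking of the two members, the blind forecast that the isobutyl member would have the lower barrier holds: the barrier in electronic energy above the separated molecules at ωB97M-V/def2-TZVP//B3LYP-D3(BJ)/def2-SVP in the gas phase for the phenoxy member, 3.3 kcal/mol, is higher than that for the isobutyl member, 1.7 kcal/mol. The blind forecast of 2.0 kcal/mol for the gap by which the isobutyl member would lie below the other, both barriers taken in electronic energy above the separated molecules at ωB97M-V/def2-TZVP//B3LYP-D3(BJ)/def2-SVP in the gas phase, came out 0.4 kcal/mol too large, which counts as a hit. In the calculation, the barrier in electronic energy above the separated molecules at ωB97M-V/def2-TZVP//B3LYP-D3(BJ)/def2-SVP in the gas phase of the isobutyl member lies 1.6 kcal/mol below that of the phenoxy member.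

Now the transition states, bond by bond. Bond orders are Wiberg bond orders in the IAO basis, at B3LYP-D3(BJ)/def2-SVP. O2 is bonded to C7. The bond to ask about next is O2-C5. O2-C5 has covered 18% of the way to its product bond order at the transition state of the phenoxy member, and O2-C5 has covered 13% of the way to its product bond order at the transition state of the isobutyl member.

The other new bond is C10-O8, at the opposite end of the chain. The share of its change in bond order that C10-O8 has made at the transition state of the phenoxy member, 36%, is larger than that at the transition state of the isobutyl member, 20%. Within the phenoxy member, at the transition state of the phenoxy member, O2-C5 is less advanced than C10-O8.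

For the two new bonds as a pair, the mean share of their change in bond order that the two forming bonds have made at the transition state of the phenoxy member, 27%, is larger than that at the transition state of the isobutyl member, 16%. The next question is how evenly the bonds change, and the synchronicity at the transition state of the isobutyl member, 0.77, is larger than that at the transition state of the phenoxy member, 0.67. As for the place on the path, the transition state is early in both members.

On the product side, the reaction energy in electronic energy between the separate, relaxed molecules of the two sides at ωB97M-V/def2-TZVP//B3LYP-D3(BJ)/def2-SVP in the gas phase for the phenoxy member, -21.1 kcal/mol, is higher than that for the isobutyl member, -33.0 kcal/mol.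

Does the barrier go along with the share of its change in bond order that C10-O8 has made?

In this pair the lower barrier in electronic energy above the separated molecules at ωB97M-V/def2-TZVP//B3LYP-D3(BJ)/def2-SVP in the gas phase goes with the smaller share of its change in bond order that C10-O8 has made at the transition state.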